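`C[C@@:7]1(C=O)[CH2:9][C:2](=O)[O:8]1`

A methyl group and a formyl group sit on C7, two hydrogens on C9 and a carbonyl oxygen on C2 in the reaction as drawn: `C[C@@:7]1(C=O)[CH2:9][C:2](=O)[O:8]1>>C[C:7](C=O)=[CH2:9].O=[C:2]=[O:8]`. The step drawn here, read from left to right, is a loss of carbon dioxide from a beta-lactone ([2+2] cycloreversion to an alkene). The reactant holds a four-membered ring of three carbons and one oxygen. Within it, C7 is bonded to C9 and O8, and C2 is bonded to C9 and O8. C7 carries a defined configuration as drawn. The product side has two molecules: methacrolein, an aldehyde with a carbon-carbon double bond, and carbon dioxide. The bonds C9-C2 and C7-O8 are gone there. C9-C7 rises to a double bond, and C9 becomes the methylene end of the alkene. O8-C2 rises to a double bond, and C2 is the central carbon of carbon dioxide, with O8 as one of its two oxygens. Neither double bond joins atoms that were unbonded in the reactant. By reaction energy is meant the difference between the separate, relaxed molecules of the two sides; the geometries come from B3LYP-D3(BJ)/def2-SVP and stay the same at both levels; the energies are electronic, in the gas phase. The reaction energy of this step is -14.0 kcal/mol at B3LYP-D3(BJ)/def2-SVP, -19.5 kcal/mol at B3LYP-D3(BJ)/def2-TZVP, a shift of -5.5 kcal/mol. For this class (172 counted steps), the median shift is -6.0 kcal/mol, with eight of ten between -6.7 kcal/mol and -5.1 kcal/mol; this step, one of those counted, lies inside that span. Given a further step of the class, the class's rule gives that step's reaction energy at B3LYP-D3(BJ)/def2-TZVP as the one at B3LYP-D3(BJ)/def2-SVP less 6.0 kcal/mol, allowing 0.9 kcal/mol, as far as that span reaches from the median; the margin tells how well the one level can stand in for the other in this class, not how accurate either is. This step by the rule: -14.0 kcal/mol less 6.0 kcal/mol comes to -20.0 kcal/mol, where B3LYP-D3(BJ)/def2-TZVP gives -19.5 kcal/mol, a gap of 0.5 kcal/mol, inside the margin; if the 6.0 kcal/mol is left out, the gap comes to 5.5 kcal/mol.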